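`[H]/N=[C:2](/N/[CH:5]=[C:9](\C)N)[NH2:3]`

The ring in which the bonds change holds four atoms at the saddle point, C2, C5, C9 and N3, in this reaction: `[H]/N=[C:2](/N/[CH:5]=[C:9](\C)N)[NH2:3]>>[H]/N=[C:2]1/N[C@H:5]1[C:9](C)(N)[NH2:3]`. What changes in this step is this: a carbon-carbon bond forms, a carbon-nitrogen bond forms, a carbon-nitrogen bond breaks and a carbon-carbon double bond becomes a single bond; the class of this step holds steps that start from one molecule, taken from two public data sets and computed anew, that share one pattern of such changes with it. Of a structure only the changing bonds, and which of them have an atom in common, decide on membership; 10 non-hydrogen atoms is the largest member's size. The starting molecule is an open chain with a guanidine unit at one end and an enamine unit at the other. C2 is the guanidine carbon: it bears a double bond to a nitrogen that carries a hydrogen, the amino nitrogen N3, and a further nitrogen, also carrying a hydrogen, that links it to C5. C5 bears one hydrogen and stands in a double bond to C9. C9 bears a methyl group and an amino group. N3 carries two hydrogens and is bonded to C2 alone. In the step C2-C5 forms, C2-N3 breaks, C9-N3 forms and C9-C5 drops to a single bond. The new bond C2-C5 closes a three-membered ring of C2, C5 and the linking nitrogen. C2 now bears its double bond to nitrogen beside the two ring bonds, C5 bears one hydrogen and C9, and C9 is a saturated carbon with a methyl group and two amino groups, N3 among them. Measured from the minimum at the reactant end of the path, the two barriers share one level, B3LYP-D3(BJ)/def2-SVP in the gas phase, which also gave geometries and harmonic frequencies; in this class one molecule passes through the saddle point. Zero-point energy is what a molecule's vibrations keep at absolute zero; a barrier takes in its change from starting point to saddle point. This step's barrier: 85.3 kcal/mol in electronic energy, 83.3 kcal/mol with zero-point energy; the correction is -2.0 kcal/mol. Among 180 steps of this class the correction runs from -3.8 kcal/mol to -1.2 kcal/mol in four cases of five, with -2.0 kcal/mol as its median; the step told here lies inside that range. With 2.0 kcal/mol taken off, the electronic barrier met the barrier with zero-point energy within 1.8 kcal/mol in at least four of five counted steps; the same serves for a further step of the class. 85.3 kcal/mol less 2.0 kcal/mol leaves 83.3 kcal/mol; computed: 83.3 kcal/mol; the gap, 0.0 kcal/mol, lies inside the margin.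

How often such an estimate holds was counted on some computed cases of the class; for further cases it may hold less often.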